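Look first at what sits on the two partners. The ring `Cl[C:3]1=[CH:4]C[CH:1]=[CH:7]1` has five carbons, with a chlorine on C3, right beside the diene end C4. The other diene end, C1, carries a hydrogen, and one methylene links C1 to C4. The aldehyde `C[Si](C)(C)C[CH:9]=[O:5]` carries a trimethylsilylmethyl group on its carbonyl carbon C9, and O5 is the other end of the carbon-oxygen double bond.

Two new bonds must form, and the aldehyde can add either way round. In the para reaction, C1-C9 and C4-O5 form: `Cl[C:3]1=[CH:4]C[CH:1]=[CH:7]1.C[Si](C)(C)C[CH:9]=[O:5]>>C[Si](C)(C)C[C@@H:9]1[C@H:1]2C[C@H:4]([C:3](Cl)=[CH:7]2)[O:5]1`. In the meta reaction the partners swap, and C4-C9 and C1-O5 form: `Cl[C:3]1=[CH:4]C[CH:1]=[CH:7]1.C[Si](C)(C)C[CH:9]=[O:5]>>C[Si](C)(C)C[C@@H:9]1[C@@H:4]2C[C@@H:1]([CH:7]=[C:3]2Cl)[O:5]1`. In either reaction C3-C7 rises to a double bond, while C3-C4, C1-C7 and C9-O5 each drop to a single bond. Each pairing goes by two names again, endo and exo, with the same bonds inside the pair. That makes four paths from one pair of starting molecules: endo meta, exo meta, endo para and exo para. At each transition state the reacting atoms form a ring of six atoms.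

The forecaster reasoned that the chlorine on C3 would donate weakly into the diene and enrich C4. It reasoned that C9 would be the electrophilic end of the aldehyde, and that O5 would lag in bond formation. The forecaster expected that C4 should pair with C9 and that O5 would close onto C1, which would put both meta paths below both para paths. The para pairing was thought to be a mismatch. The forecaster judged that the endo form would lie below the exo form in each pair, since the group on C9 could rest against the alkene and the chlorine there.

For the energies from here on, the level is ωB97M-V/def2-TZVP//B3LYP-D3(BJ)/def2-SVP in the gas phase, the energies are given in electronic energy and a barrier is counted from the separated molecules, unless something else is named. On the four barriers: the blind forecast that the barriers would rise in the order the endo meta path, the exo meta path, the endo para path and the exo para path holds: in rising order of the barrier in electronic energy above the separated molecules at ωB97M-V/def2-TZVP//B3LYP-D3(BJ)/def2-SVP in the gas phase: the endo meta path, 21.5 kcal/mol; the exo meta path, 22.6 kcal/mol; the endo para path, 24.3 kcal/mol; the exo para path, 25.4 kcal/mol.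

Take the meta pair on its own. The barrier in electronic energy above the separated molecules at ωB97M-V/def2-TZVP//B3LYP-D3(BJ)/def2-SVP in the gas phase of the endo meta path lies 1.1 kcal/mol below that of the exo meta path, and the endo meta path is favoured over the exo meta path, of the paths computed. Switching the pairing, the barrier in electronic energy above the separated molecules at ωB97M-V/def2-TZVP//B3LYP-D3(BJ)/def2-SVP in the gas phase of the endo para path lies 2.8 kcal/mol above that of the endo meta path. Across all four paths there is a range of 3.9 kcal/mol between the lowest and the highest value of the barrier in electronic energy above the separated molecules at ωB97M-V/def2-TZVP//B3LYP-D3(BJ)/def2-SVP in the gas phase in the series.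

What do the transition states look like? Charges are IAO charges and bond orders are Wiberg bond orders in the IAO basis, at B3LYP-D3(BJ)/def2-SVP. The transition state is central in all four paths. Start with the two new bonds of the meta pairing. C4-C9 has covered 53% of the way to its product bond order at the transition state of the endo meta path, and C1-O5 has covered 38% of the way to its product bond order. C4-C9 has covered 55% of the way to its product bond order at the transition state of the exo meta path, and C1-O5 has covered 34% of the way to its product bond order. At the transition state of the exo meta path, C1-O5 is less advanced than C4-C9. The para pairing makes its own two bonds. C1-C9 has covered 52% of the way to its product bond order at the transition state of the endo para path, and C4-O5 has covered 41% of the way to its product bond order. C1-C9 has covered 54% of the way to its product bond order at the transition state of the exo para path, and C4-O5 has covered 38% of the way to its product bond order.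

The aldehyde atoms deserve a look too. The calculation has a charge of -0.49 e on O5 at the transition state of the endo meta path and a charge of 0.16 e on C9. The next set is a charge of -0.51 e on O5 at the transition state of the exo meta path and a charge of 0.16 e on C9. Then come a charge of -0.47 e on O5 at the transition state of the endo para path and a charge of 0.15 e on C9. The final set is a charge of -0.49 e on O5 at the transition state of the exo para path and a charge of 0.16 e on C9.

Now the products. In rising order of the reaction energy in electronic energy between the separate, relaxed molecules of the two sides at ωB97M-V/def2-TZVP//B3LYP-D3(BJ)/def2-SVP in the gas phase: the endo meta path, -10.0 kcal/mol, and the exo meta path, -9.8 kcal/mol, and the endo para path, -9.2 kcal/mol, and the exo para path, -9.1 kcal/mol, about the same.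

One further look at the meta pair: there is a barrier of 17.0 kcal/mol in electronic energy above the separated molecules at B3LYP-D3(BJ)/def2-SVP in the gas phase on the endo meta path. Beside it stands a barrier of 18.3 kcal/mol in electronic energy above the separated molecules at B3LYP-D3(BJ)/def2-SVP in the gas phase on the exo meta path.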